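Which bonds have to be made and broken in `C[C:4](=[CH2:2])[CH-:9][N+:5](c1cccc([N+](=O)[O-])c1)=[CH2:1]>>C[C:4]1=[CH:9][N:5](c2cccc([N+](=O)[O-])c2)[CH2:1][CH2:2]1`, and what barrier does the calculation give for the step?

The step drawn here, read from left to right, is a 1,5-electrocyclisation of a C-vinyl azomethine ylide.

The one bond to be made is C1-C2, between the two methylene ends of the reactant, and no bond is lost outright. N5-C1 drops to a single bond, C4-C2 drops to a single bond, and C9-C4 rises to a double bond. The reactant is an open chain that runs C1, N5, C9, C4, C2. N5 carries the formal positive charge, is double-bonded to C1 and bears the aryl group, a phenyl ring with a nitro group meta to N5. C9 carries the formal negative charge and one hydrogen, and it stands between N5 and C4. C4 bears a methyl group and is double-bonded to C2. C1 and C2 each bear two hydrogens. In the product, the new C1-C2 bond closes a five-membered ring in which N5 and C9 carry no formal charge, N5 has three single bonds, and C1 and C2 are ring methylene groups.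

On geometries from B3LYP-D3(BJ)/def2-SVP throughout: electronic energies in the gas phase, with barriers from the reactant at its lowest located minimum. 8.2 kcal/mol at B3LYP/def2-SVP, 7.6 kcal/mol at B3LYP-D3(BJ)/def2-SVP: this step's barrier moves by -0.6 kcal/mol between the two. Among the 102 steps of its class computed alike the median move is -0.5 kcal/mol; between -1.0 kcal/mol and +0.1 kcal/mol lie eight of ten: this step lies inside that span. A small median move, -0.5 kcal/mol: the allowance is what to mind; for a next step of this class computed alike, add the class's median to its barrier at B3LYP/def2-SVP and allow 0.6 kcal/mol either way for the barrier at B3LYP-D3(BJ)/def2-SVP: it held in eight of ten or more of these steps. Taken as it is, this step's barrier at B3LYP/def2-SVP misses the one at B3LYP-D3(BJ)/def2-SVP by 0.6 kcal/mol; the class's median added gives a sum of 7.7 kcal/mol, 0.1 kcal/mol away: within the allowance. The 102 steps counted do not include this step.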